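Study note: one saddle point, many barriers. The step as drawn: `C[SiH2:6][CH2:2]/[CH:8]=[CH:1]/c1cccc(C#N)c1>>C[SiH2:6][C@H:1](c1cccc(C#N)c1)[CH:8]=[CH2:2]`. On the left, Si6 carries a methyl group and two hydrogens and is bonded to the methylene carbon C2. C2 is joined to C8, and C8 is double-bonded to C1, which carries one hydrogen and a benzene ring with a cyano group meta to C1. On the right, Si6 is bonded to C1, which keeps its ring and hydrogen and is drawn as a stereocentre, and C2 is a terminal methylene. So Si6-C1 forms and Si6-C2 breaks, and in the same step C2-C8 rises to a double bond and C8-C1 drops to a single bond. As drawn, from left to right, this step is a 1,3-silyl shift of an allylsilane.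

How high is this barrier? And what do I mean by "the barrier": which kind of energy, which level, which medium? Start with a convention: energies are given in electronic energy at ωB97M-V/def2-TZVP//B3LYP-D3(BJ)/def2-SVP in the gas phase, unless something else is named, and a barrier is counted from the reactant at its lowest located minimum. On that footing the calculation gives a 46.1 kcal/mol barrier in electronic energy above the reactant at its lowest located minimum at ωB97M-V/def2-TZVP//B3LYP-D3(BJ)/def2-SVP in the gas phase.

Now step through the kinds of energy. The next entry for this saddle point is a 45.0 kcal/mol barrier in electronic energy with zero-point energy above the reactant at its lowest located minimum at ωB97M-V/def2-TZVP//B3LYP-D3(BJ)/def2-SVP in the gas phase. On the level of the geometries, going from electronic energy to electronic energy with zero-point energy at B3LYP-D3(BJ)/def2-SVP in the gas phase lowers the barrier, counted from the reactant at its lowest located minimum, by 1.1 kcal/mol. For enthalpy, the computed value is a 44.6 kcal/mol barrier in enthalpy above the reactant at its lowest located minimum at ωB97M-V/def2-TZVP//B3LYP-D3(BJ)/def2-SVP in the gas phase. The enthalpy of activation is the enthalpy of the transition state minus that of the reactant, with zero-point and thermal energy included in both. Again on the level of the geometries, going from electronic energy to enthalpy at B3LYP-D3(BJ)/def2-SVP in the gas phase lowers the barrier, counted from the reactant at its lowest located minimum, by 1.5 kcal/mol. Free energy comes in as a 46.7 kcal/mol barrier in free energy (harmonic, 1 atm) above the reactant at its lowest located minimum at ωB97M-V/def2-TZVP//B3LYP-D3(BJ)/def2-SVP in the gas phase. Treating the low modes differently gives a 45.9 kcal/mol barrier in free energy (low modes after Grimme, 1 atm) above the reactant at its lowest located minimum at ωB97M-V/def2-TZVP//B3LYP-D3(BJ)/def2-SVP in the gas phase. Then the standard state: the harmonic treatment has a 46.7 kcal/mol barrier in free energy (harmonic, 1 M) above the reactant at its lowest located minimum at ωB97M-V/def2-TZVP//B3LYP-D3(BJ)/def2-SVP in the gas phase. The treatment of the low modes has a 45.9 kcal/mol barrier in free energy (low modes after Grimme, 1 M) above the reactant at its lowest located minimum at ωB97M-V/def2-TZVP//B3LYP-D3(BJ)/def2-SVP in the gas phase.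

Next question: what do other levels give on unchanged structures? Here, with the saddle point and the minima on both sides kept as optimised at B3LYP-D3(BJ)/def2-SVP, the barrier in electronic energy above the reactant at its lowest located minimum in the gas phase comes to 46.8 kcal/mol at B3LYP-D3(BJ)/def2-SVP, 45.6 kcal/mol at B3LYP-D3(BJ)/def2-TZVP, 42.9 kcal/mol at PBE0-D3(BJ)/def2-TZVP, 47.2 kcal/mol at ωB97X-D/def2-TZVP and 46.1 kcal/mol at ωB97M-V/def2-TZVP. Set against the level of the geometries, going from B3LYP-D3(BJ)/def2-SVP to B3LYP-D3(BJ)/def2-TZVP//B3LYP-D3(BJ)/def2-SVP, in electronic energy in the gas phase, lowers the barrier, counted from the reactant at its lowest located minimum, by 1.2 kcal/mol. The second comparison: going from B3LYP-D3(BJ)/def2-SVP to PBE0-D3(BJ)/def2-TZVP//B3LYP-D3(BJ)/def2-SVP, in electronic energy in the gas phase, lowers the barrier, counted from the reactant at its lowest located minimum, by 3.9 kcal/mol. The third: going from B3LYP-D3(BJ)/def2-SVP to ωB97X-D/def2-TZVP//B3LYP-D3(BJ)/def2-SVP, in electronic energy in the gas phase, moves the barrier, counted from the reactant at its lowest located minimum, by 0.4 kcal/mol, which counts as about the same.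

Last variable, the medium. In the calculation, going from the gas phase to the SMD (solvation model based on density) continuum model of acetonitrile at B3LYP-D3(BJ)/def2-SVP, in electronic energy, moves the barrier, counted from the reactant at its lowest located minimum, by 0.7 kcal/mol, which counts as about the same. Then going from the gas phase to a conductor-like polarizable continuum model of toluene at B3LYP-D3(BJ)/def2-SVP, in electronic energy, moves the barrier, counted from the reactant at its lowest located minimum, by 0.6 kcal/mol, which counts as about the same. And going from the gas phase to the SMD (solvation model based on density) continuum model of toluene at B3LYP-D3(BJ)/def2-SVP, in electronic energy, moves the barrier, counted from the reactant at its lowest located minimum, by 0.1 kcal/mol, which counts as about the same.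

Where does the step lead? The path has a reaction energy in electronic energy between the minima at the two ends of the path at B3LYP-D3(BJ)/def2-SVP in the gas phase that comes to 5.5 kcal/mol. The step shows a reaction energy in electronic energy between the minima at the two ends of the path at ωB97M-V/def2-TZVP//B3LYP-D3(BJ)/def2-SVP in the gas phase that comes to 4.0 kcal/mol.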